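Start with the frontier orbital energies, and with who is who: partner A is `O=[C:2]=[C:1](F)F`, which bears C1 and C2, and partner B is `[CH:8]#[C:7]CC#N`, which bears C7 and C8. Partner A brings the HOMO of partner A at -6.6 eV at B3LYP-D3(BJ)/def2-SVP and the LUMO of partner A at -2.8 eV at B3LYP-D3(BJ)/def2-SVP. Partner B brings the HOMO of partner B at -8.1 eV at B3LYP-D3(BJ)/def2-SVP and the LUMO of partner B at 0.0 eV at B3LYP-D3(BJ)/def2-SVP. I'll come back to these once the electrons are the question.

Now the structures. The step as drawn is `O=[C:2]=[C:1](F)F.N#CC[C:7]#[CH:8]>>N#CC[C:7]1=[CH:8][C:2](=O)[C:1]1(F)F`. The step drawn here, read from left to right, is a [2+2] cycloaddition of a ketene with an alkyne to a cyclobutenone.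

Reading it off the drawing: C1 carries the two fluorines and is double-bonded to C2, which is double-bonded to the oxygen. C7 carries the methylene that leads to the cyano group, and C8 is the terminal alkyne carbon with its hydrogen. Two bonds form, C1-C7 and C2-C8. C1-C2 drops to a single bond, and C8-C7 drops to a double bond. The product holds a four-membered ring.

Open questions for my notes: do both new bonds get going at one pace, or does one start sooner? Where between reactant and product does the transition state lie? Which partner gives electrons?

A convention for everything on the saddle point: by bond order is meant the Wiberg bond order in the IAO basis, by charge the IAO charge, at B3LYP-D3(BJ)/def2-SVP. The optimised structure, with a single imaginary frequency of 365i cm-1, has lengths of 2.75 Å for C1-C7 and 1.94 Å for C2-C8 at the transition state. For scale, the path finishes with C1-C7 measuring 1.52 Å at the product end of the path and C2-C8 measuring 1.50 Å.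

How far has each bond come? Read in bond order, the bond order of C2-C8 at the transition state, 0.37, is larger than that of C1-C7, 0.10. C1-C7 has covered 10% of the way to its product bond order at the transition state, and C2-C8 has covered 36% of the way to its product bond order. On average the two forming bonds stand at 23% of their change in bond order, and the transition state is early.

Now the timing. Along the path C2-C8 changes before C1-C7, and along the path the bonds change in one stage. In the motion across the saddle point, C2-C8 makes up 96% of the stretching of the two forming bonds in the imaginary mode.

Back to the electrons. Crossing the orbitals, the gap from the HOMO of partner A to the LUMO of partner B at B3LYP-D3(BJ)/def2-SVP, 6.6 eV, is larger than the gap from the HOMO of partner B to the LUMO of partner A at B3LYP-D3(BJ)/def2-SVP, 5.3 eV. In the calculation, partner B has given up 0.19 e of charge at the transition state, and partner A has taken up 0.19 e of charge at the transition state.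

How high is the step? For the energies, here the level is ωB97M-V/def2-TZVP//B3LYP-D3(BJ)/def2-SVP in the gas phase, energies are told in electronic energy and a barrier is measured from the separated molecules, save where something else is named. The climb comes out as a 10.5 kcal/mol barrier above the separated molecules, in electronic energy at ωB97M-V/def2-TZVP//B3LYP-D3(BJ)/def2-SVP in the gas phase.

What does it cost to bend each partner into shape? As computed, the electronic distortion energy of partner A at B3LYP-D3(BJ)/def2-SVP in the gas phase, 14.5 kcal/mol, is larger than that of partner B, 3.2 kcal/mol. Splitting the climb into its parts, the 14.5 kcal/mol of electronic energy to distort partner A, the 3.2 kcal/mol of electronic energy to distort partner B and the electronic interaction energy of -12.5 kcal/mol between them add up to the barrier of 5.2 kcal/mol in electronic energy above the separated molecules at B3LYP-D3(BJ)/def2-SVP in the gas phase.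

Where does the step end? The calculation places it at a reaction energy that comes to -74.4 kcal/mol between the separate, relaxed molecules of the two sides, in electronic energy at ωB97M-V/def2-TZVP//B3LYP-D3(BJ)/def2-SVP in the gas phase.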